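A: Start with what is drawn for the first member, `COC(=O)[C@@H:8]([CH3:3])[O:1][C:4](C(F)(F)F)=[O:2]>>COC(=O)[CH:8]=[CH2:3].FC(F)(F)[C:4](=[O:1])[OH:2]`. C8 carries O1 of the trifluoroacetoxy group, the methyl carbon C3 and a methoxycarbonyl group. C4 is the carbonyl carbon of the trifluoroacetyl group, and its carbonyl oxygen is O2.

B: And the second member?

A: `[CH3:3][C@H:8]([O:1][C:4](=[O:2])C(F)(F)F)C(=O)N(C)C` has the same skeleton, with a dimethylcarbamoyl group on C8 in place of the methoxycarbonyl group. The one change stands on C8, an atom that loses its bond to O1.

B: Which bonds have to change?

A: H3-C3 breaks, H3-O2 forms and C8-O1 breaks. C3-C8 rises to a double bond, O1-C4 rises to a double bond, and C4-O2 drops to a single bond. At the transition state the reacting atoms form a ring of six atoms, with the carbonyl group on C8 s-cis to the forming C3-C8 double bond.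

B: What would one expect from the structures alone?

A: The forecaster reasoned that the bond to O1 would be broken further than the bond to H3 at the saddle point. It expected C8 to carry a share of positive charge there. It thought a carbonyl group on C8 would be unwelcome. The forecaster argued that the nitrogen lone pair would feed the dimethylamide carbonyl. It concluded that this carbonyl would pull less density from C8 than the ester carbonyl would.

B: And the forecast for the pair?

A: The forecaster expected the 1-(dimethylcarbamoyl)ethyl member to have the lower barrier, and it guessed a figure for the gap. What follows is electronic energy at ωB97M-V/def2-TZVP on geometries from B3LYP-D3(BJ)/def2-SVP in the gas phase wherever nothing else is named, with each barrier counted from the reactant at its lowest located minimum. The blind forecast that the 1-(dimethylcarbamoyl)ethyl member would have the lower barrier holds: the barrier in electronic energy above the reactant at its lowest located minimum at ωB97M-V/def2-TZVP//B3LYP-D3(BJ)/def2-SVP in the gas phase for the 1-(dimethylcarbamoyl)ethyl member, 47.3 kcal/mol, is lower than that for the 1-(methoxycarbonyl)ethyl member, 51.1 kcal/mol. On the size of the gap, the blind forecast of 1.5 kcal/mol for the gap by which the 1-(dimethylcarbamoyl)ethyl member would lie below the other, both barriers taken in electronic energy above the reactant at its lowest located minimum at ωB97M-V/def2-TZVP//B3LYP-D3(BJ)/def2-SVP in the gas phase, came out 2.3 kcal/mol too small.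

B: State the difference between the two barriers plainly.

A: The barrier in electronic energy above the reactant at its lowest located minimum at ωB97M-V/def2-TZVP//B3LYP-D3(BJ)/def2-SVP in the gas phase of the 1-(dimethylcarbamoyl)ethyl member lies 3.8 kcal/mol below that of the 1-(methoxycarbonyl)ethyl member.

B: Now the transition states. What about C8-O1, at the carbon that bears the change?

A: C8-O1 at the transition state of the 1-(methoxycarbonyl)ethyl member, 2.08 Å, is shorter than that bond at the transition state of the 1-(dimethylcarbamoyl)ethyl member, 2.13 Å.

B: And the transfer of H3?

A: The bond orders are of Wiberg's kind, in the IAO basis, at B3LYP-D3(BJ)/def2-SVP. H3-O2 stands at 39% of its change in bond order at the transition state of the 1-(methoxycarbonyl)ethyl member, while H3-O2 stands at 44% of its change in bond order at the transition state of the 1-(dimethylcarbamoyl)ethyl member. Beyond that, the two members are about the same in the H3-O2 distance, the H3-C3 distance, the share of its change in bond order that H3-C3 has made and the share of its change in bond order that C8-O1 has made, all at the transition state.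

B: How do the bonds stand within each member?

A: At the transition state of the 1-(methoxycarbonyl)ethyl member, H3-O2 is less advanced than C8-O1, and at the transition state of the 1-(methoxycarbonyl)ethyl member, H3-C3 is less advanced than C8-O1. For the other member, C8-O1 is further along than H3-C3 at the transition state of the 1-(dimethylcarbamoyl)ethyl member, and H3-C3 and H3-O2 are about equally far along at the transition state of the 1-(dimethylcarbamoyl)ethyl member. Along the path, the transition state is central in both members.

B: Where does the step end?

A: The reaction energy in electronic energy between the separate, relaxed molecules of the two sides at ωB97M-V/def2-TZVP//B3LYP-D3(BJ)/def2-SVP in the gas phase for the 1-(methoxycarbonyl)ethyl member, 18.3 kcal/mol, and that for the 1-(dimethylcarbamoyl)ethyl member, 18.7 kcal/mol, are about the same.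

B: What do the two barriers look like at the level of the geometries?

A: The barrier in electronic energy above the reactant at its lowest located minimum at B3LYP-D3(BJ)/def2-SVP in the gas phase for the 1-(dimethylcarbamoyl)ethyl member, 42.6 kcal/mol, is lower than that for the 1-(methoxycarbonyl)ethyl member, 45.4 kcal/mol.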